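`C/[CH:9]=[CH:6]\N.[H]/N=[C:7](/C)[OH:8]`

Which bonds have to be made and broken among C6, C7, O8 and C9 in `C/[CH:9]=[CH:6]\N.[H]/N=[C:7](/C)[OH:8]>>[H]/N=[C:7](/C)[CH:9](C)[CH:6](N)[OH:8]`?

Sorted by what happens to the bonds, this step stands with steps that start from two molecules, from a public data set, recomputed at one level, in which likewise a carbon-carbon bond forms, a carbon-oxygen bond forms, a carbon-oxygen bond breaks and a carbon-carbon double bond becomes a single bond. Of a structure only the changing bonds, and which of them have an atom in common, decide on membership; 10 non-hydrogen atoms is the largest member's size.

What are the two molecules? The first is a chain of three carbons with a double bond between C6 and C9. C9 bears a methyl group and one hydrogen; C6 bears an amino group and one hydrogen. In the second molecule, carbon C7 bears a methyl group, a hydroxyl group with its oxygen O8, and a double bond to a nitrogen that carries one hydrogen.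

Which bonds change, and between which atoms? C7-C9 forms, joining the carbon of the second molecule to the methyl-bearing end of the double bond. O8-C6 forms, joining the hydroxyl oxygen to the amino-bearing end. C7-O8 breaks. C6-C9 drops to a single bond.

What shape do the reacting atoms take at the saddle point? There C7, O8, C6 and C9 form a ring of four atoms.

What is new in the product? C9 now bears C7 beside its methyl group and hydrogen, and C6 bears a hydroxyl group through O8 beside its amino group and hydrogen. C7, which held O8, now holds C9 beside its methyl group and its double bond to nitrogen.

The two barriers are taken from the separated molecules; one level serves throughout, B3LYP-D3(BJ)/def2-SVP, for geometries and harmonic frequencies too; free energies are for ideal gases at 1 atm each, 298.15 K; in this class two molecules meet at the saddle point. Zero-point energy, thermal enthalpy and entropy all change on the way up; the first two changes, and minus the temperature times the third, make the electronic barrier a free energy of activation. This step's barrier: 48.1 kcal/mol in electronic energy, 62.2 kcal/mol in free energy; the correction is +14.1 kcal/mol. By itself the entropy term is +14.4 kcal/mol: two molecules that moved freely are one unit at the saddle point, and that motion is now vibration.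

Counted over 170 of the class's steps, the correction has a median of +12.6 kcal/mol; the middle four fifths reach from +9.8 kcal/mol to +14.2 kcal/mol; the step told here lies inside that range. An estimate for a further step of the class: its electronic barrier and 12.6 kcal/mol on top, give or take 2.8 kcal/mol; at least four counted steps in five bear that out. For this step the sum is 60.7 kcal/mol, the computed barrier 62.2 kcal/mol: a gap of 1.5 kcal/mol, inside the margin.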